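A: Start with what is drawn. In the amino member the reaction is `C[O:2][C:8](=[O:7])[C:3](N)=[C:4](N)N>>C[O:2][C:4](N)(N)[C:3](N)=[C:8]=[O:7]`, and in the hydrogen member it is `C[O:2][C:8](=[O:7])[CH:3]=[C:4](N)N>>C[O:2][C:4](N)(N)[CH:3]=[C:8]=[O:7]`. A methoxy group moves: C8-O2 breaks and C4-O2 forms. The reacting atoms O2, C8, C3 and C4 make a ring of four atoms at the transition state.

B: Which groups sit on those atoms?

A: C8 carries the carbonyl oxygen O7. C4 carries two amino groups in both members. C3 lies between C8 and C4 and carries either a hydrogen or a third amino group. That is the one change.

B: So the varied group sits next to both carbons that exchange O2, and on neither of them. What would one expect from that?

A: The forecaster reasoned that negative character would build up on C3 along the way. It reasoned that a nitrogen lone pair on that same carbon would oppose this, while a hydrogen would be indifferent. The forecaster also thought that the extra amino group would stabilise the starting ester through the alkene, and that this help would be lost on the way to the ketene. The two nitrogens on C4 were expected to cancel between the members. The hydrogen member should therefore have the lower barrier, by a moderate margin.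

B: Before any energy, what is the convention?

A: For everything that comes now, unless something else is named, an energy here is an electronic energy at ωB97M-V/def2-TZVP on geometries from B3LYP-D3(BJ)/def2-SVP in the gas phase, and a barrier is counted from the minimum at the reactant end of the path.

B: Then which way does the order go?

A: On the order of the two barriers: the blind forecast that the hydrogen member would have the lower barrier holds: the barrier in electronic energy above the minimum at the reactant end of the path at ωB97M-V/def2-TZVP//B3LYP-D3(BJ)/def2-SVP in the gas phase for the amino member, 54.5 kcal/mol, is higher than that for the hydrogen member, 49.1 kcal/mol.

B: And the distance between them?

A: The calculation gives the gap directly: the barrier in electronic energy above the minimum at the reactant end of the path at ωB97M-V/def2-TZVP//B3LYP-D3(BJ)/def2-SVP in the gas phase of the amino member lies 5.4 kcal/mol above that of the hydrogen member. On the size of that gap: the blind forecast of 3.0 kcal/mol for the gap by which the hydrogen member would lie below the other, both barriers taken in electronic energy above the minimum at the reactant end of the path at ωB97M-V/def2-TZVP//B3LYP-D3(BJ)/def2-SVP in the gas phase, came out 2.4 kcal/mol too small.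

B: Now the transition states. C3 is bonded to C4, where O2 arrives. How long is the new bond?

A: By the calculation, C4-O2 at the transition state of the amino member, 1.75 Å, is shorter than that bond at the transition state of the hydrogen member, 1.79 Å.

B: And the other measures of that ring?

A: Here one note is needed: the bond orders are of Wiberg's kind, in the IAO basis, at B3LYP-D3(BJ)/def2-SVP. With that settled, the two members are about the same in the C8-O2 distance, the share of its change in bond order that C4-O2 has made and the share of its change in bond order that C8-O2 has made, all at the transition state.

B: Where along the path do these saddle points lie?

A: According to the calculation, the transition state is late in both members.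

B: And where does each step end?

A: The calculation finds that the reaction energy in electronic energy between the minima at the two ends of the path at ωB97M-V/def2-TZVP//B3LYP-D3(BJ)/def2-SVP in the gas phase for the hydrogen member, 34.9 kcal/mol, is lower than that for the amino member, 44.3 kcal/mol.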